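Read from the drawing, `C/[N:8]=[CH:3]/[C:4](Br)=[CH:5]\[O:6][C:2](C)=O>>C[N:8](/[CH:3]=[C:4](/Br)[CH:5]=[O:6])[C:2](C)=O` places an acetyl group on O6 and a methyl group on N8. The step drawn here, read from left to right, is a 1,5-shift of an acyl group from oxygen to nitrogen. The reactant is an open chain and an enol ester: O6 joins the acetyl carbon C2 to C5, a carbon that bears one hydrogen and is doubly bonded to C4. C4 bears the bromine atom and is singly bonded to C3, another carbon with one hydrogen. C3 is doubly bonded to N8, an imine nitrogen. The two ends of the chain, N8 and O6, are linked through C3, C4 and C5, and C2 is the atom that passes from one end to the other. The new bond N8-C2 forms and O6-C2 breaks. N8-C3 drops to a single bond, C3-C4 rises to a double bond, C4-C5 drops to a single bond and C5-O6 rises to a double bond. In the product, N8 is an amide nitrogen bearing the methyl group, the acetyl group and C3, and C5 with O6 is an aldehyde group. Barriers from the reactant at its lowest located minimum, in electronic energy, in the gas phase, on geometries optimised at B3LYP-D3(BJ)/def2-SVP. Between B3LYP-D3(BJ)/def2-SVP and B3LYP-D3(BJ)/def2-TZVP this step's barrier moves by +1.6 kcal/mol: from 12.5 kcal/mol to 14.1 kcal/mol. Among the 146 steps of its class computed alike the median move is +2.0 kcal/mol; between +0.8 kcal/mol and +2.7 kcal/mol lie eight of ten: this step lies inside that span. What carries over to a next step computed alike is the barrier at B3LYP-D3(BJ)/def2-SVP plus the class's median, with an allowance of 1.2 kcal/mol, as an estimate of the barrier at B3LYP-D3(BJ)/def2-TZVP: in the class itself that held for eight of ten or more of the steps. Taken as it is, this step's barrier at B3LYP-D3(BJ)/def2-SVP misses the one at B3LYP-D3(BJ)/def2-TZVP by 1.6 kcal/mol; the class's median added gives a sum of 14.5 kcal/mol, 0.4 kcal/mol away: within the allowance. This step is itself among the 146 steps counted.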